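`CC(C)[C@@H]1[C@@H]([N+](=O)[O-])[C@H:8]2[CH:2]=[CH:9][C@@H:4]1[C:3](=O)[O:1]2`

Start with what the drawing gives. C8 carries the ring oxygen O1, and its neighbour in the carbon ring carries the nitro group. C4 carries the carbonyl carbon C3, and its neighbour in the carbon ring carries the isopropyl group. C8 and C4 are the two bridgeheads of the skeleton. Three bridges of two atoms each run between them: C2 and C9 with their double bond, the two carbons with the nitro and isopropyl groups, and the ester link of O1 and C3. That makes three six-membered rings in one skeleton.

The step as drawn is `CC(C)[C@@H]1[C@@H]([N+](=O)[O-])[C@H:8]2[CH:2]=[CH:9][C@@H:4]1[C:3](=O)[O:1]2>>O=[C:3]=[O:1].CC(C)[C@@H]1[C@@H]([N+](=O)[O-])[CH:8]=[CH:2][CH:9]=[CH:4]1`. As drawn, from left to right, this step is a retro-Diels-Alder loss of carbon dioxide from the bicyclic adduct of a 2-pyrone and an alkene.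

Reading the two sides against each other, C4-C3 breaks and C8-O1 breaks. C3, with its carbonyl oxygen and O1, leaves as carbon dioxide, and O1-C3 rises to a double bond. In the ring that stays, C2-C8 rises to a double bond, C4-C9 rises to a double bond, and C9-C2 drops to a single bond. The nitro group and the isopropyl group stay on neighbouring carbons of a six-membered ring with two double bonds. Two bonds have to go, one at each bridgehead, and that leaves open how they go and what it costs.

Some terms for what comes next. The level is B3LYP-D3(BJ)/def2-SVP in the gas phase and the energies are given in electronic energy, unless something else is named; a barrier is counted from the minimum at the reactant end of the path. Charges are IAO charges and bond orders are Wiberg bond orders in the IAO basis. In the calculation, the path runs in one stage.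

Take C8 and O1, with C3 and C4 beside them: at 26% of the stretch of the path in which the bonds change the electronic energy at B3LYP-D3(BJ)/def2-SVP in the gas phase is 24.7 kcal/mol above the minimum at the reactant end of the path, with C4-C3 at 1.57 Å (bond order 0.86), C8-O1 at 1.92 Å (0.61). Which of the two breaking bonds goes first? Along the path C8-O1 changes before C4-C3. Where on the stretch does each one reach its midpoint? C8-O1 is half changed at 38% of the stretch of the path in which the bonds change, and C4-C3 is half changed at 59% of that stretch. Where does the transition state lie? The transition state comes at 50% of that stretch, and judged by how far the bond changes have come, the transition state is central. Which bond has gone further at that point? At the transition state, C8-O1 is further along than C4-C3. How high is the transition state? The calculation finds a 32.3 kcal/mol barrier in electronic energy above the minimum at the reactant end of the path at B3LYP-D3(BJ)/def2-SVP in the gas phase. Beside it stands a 39.3 kcal/mol barrier in electronic energy above the minimum at the reactant end of the path at ωB97M-V/def2-TZVP//B3LYP-D3(BJ)/def2-SVP in the gas phase.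

The atoms to look at now are C3 and C4, with O1 and C8. At 95% of the stretch of the path in which the bonds change the electronic energy at B3LYP-D3(BJ)/def2-SVP in the gas phase is 13.1 kcal/mol above the minimum at the reactant end of the path, with C4-C3 at 2.32 Å (bond order 0.10), C8-O1 at 2.46 Å (0.03). At 95% of that stretch the path is not yet at its end: the energy there lies 20.1 kcal/mol above the minimum at the product end of the path. The step has a reaction energy in electronic energy between the minima at the two ends of the path at B3LYP-D3(BJ)/def2-SVP in the gas phase that comes to -7.0 kcal/mol.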